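I begin with the drawing: `c1(NC[C@@H]2CCCN(C2)C)c(cnc(Nc2cc(-n3nc[c:2]([Cl:1])c3)ccc2)n1)F.c1c[n-:3]nc1>>c1(Nc2cccc(-n3nc[c:2](c3)-[n:3]3cccn3)c2)nc(NC[C@@H]2CCCN(C)C2)c(cn1)F.[Cl-:1]`. I read the reacting atoms. C2 is a ring carbon in a five-membered ring with two adjacent nitrogens. It bears Cl1, and both of its ring neighbours are carbons that carry hydrogen. The ring nitrogens sit one atom away from C2, so C2 is bonded to no nitrogen in the reactant. One of those ring nitrogens links the ring to a benzene ring, and the fluorinated pyrimidine and the methylated piperidine lie beyond it. N3 is the nitrogen of the pyrazolide that bears the negative charge, and it stands next to the second nitrogen of that ring. I commit to the bond changes: C2-N3 forms and C2-Cl1 breaks. The negative charge ends up on the chloride.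

In kind, the step is an attack of an anionic nucleophile on an aromatic carbon that carries a halogen.

Three things are open. How large is the barrier? What happens to that number when the kind of energy changes? What happens when the zero changes?

I fix my terms: gas-phase electronic energy is meant, measured from the separated molecules, save where noted. OrbMol v2 (a neural network potential) yielded the geometries and energies.

For the attack on C2 I take a barrier of 11.1 kcal/mol above the separated molecules, in electronic energy. The barrier is that of one starting conformer.

Now the kind of energy. The treatment of low modes after Grimme gives each vibration an entropy between that of a harmonic oscillator and that of a free rotor, the softer the vibration the closer to the rotor, while zero-point energy and enthalpy stay harmonic. Free energy (low modes treated after Grimme, 1 atm and 298 K) instead of electronic energy raises the barrier measured from the separate molecules by 12.8 kcal/mol. The step then carries a barrier of 23.9 kcal/mol above the isolated molecules, in free energy.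

Next, from where do I count? The substrate and the pyrazolide give me two possible zeros. The electronic barrier is 22.1 kcal/mol higher from the complex of the two partners than from the separate molecules. The step then shows a barrier of 33.2 kcal/mol above the partners' complex, in electronic energy. Its free-energy counterpart is a barrier of 33.2 kcal/mol above the partners' complex, in free energy.

One question remains: where does the step lead?

This step has a reaction energy that comes to -32.3 kcal/mol from one end of the path to the other, the products lying together as one complex (a count from the complex of the reactants, not from the isolated molecules), in electronic energy. The potential approximates ωB97M-V with def2-TZVPD. To agree with DFT on steps of this kind, the energy of the saddle point was lowered by three tenths of a kcal/mol.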